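All the forecaster could see were the drawn structures and the list of bonds that change. No number of the calculation was open to it. The step as drawn is `CC(C)(C)[CH:2]=[C:3]=O.BrC=[C:5]=[O:8]>>CC(C)(C)[C@H:2]1[C:3](=O)[O:8]/[C:5]1=C/Br`.

The step drawn here, read from left to right, is a [2+2] cycloaddition of two ketenes to a 4-alkylidene beta-lactone (the diketene type).

Partner A is `CC(C)(C)[CH:2]=[C:3]=O`, which bears C2 and C3, and partner B is `[O:8]=[C:5]=CBr`, which bears C5 and O8.

The tert-butyl group stands on C2, and the bromine stands on the carbon joined to C5. Two bonds form, C2-C5 and C3-O8. C2-C3 drops to a single bond, and C5-O8 drops to a single bond as well. The product holds a four-membered ring with an exocyclic double bond that carries the bromine.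

What would a reader of these structures make of them? The forecaster reasoned that C2 should be the nucleophilic end of partner A. It reasoned that C5 should be a strongly electrophilic site and that the bromine should strengthen this by withdrawing electron density.

How long should the two new bonds be at the saddle point? The forecaster expected C2-C5 to develop first and to be substantially formed there. It expected C3-O8 to be still long, since that bond would close the ring and form largely past the saddle point.

Where should the saddle point sit along the path? The forecaster reasoned that one advanced bond and one long bond would place the structure as a whole roughly midway along the reaction coordinate. It concluded that the transition state would be central.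

How high should the barrier be? The forecaster expected the tert-butyl group to hinder the approach to C5 and to raise the barrier somewhat. It expected the bromine to lower the barrier by activating C5. It expected an entropy penalty on top of the electronic barrier, because two molecules combine into one.

What lengths does the optimised saddle point have? In that structure the calculation finds C2-C5 measuring 1.88 Å at the transition state. The forecast of 1.90 Å for C2-C5 is 0.02 Å longer than the calculated value and counts as a hit. For the other new bond the same structure has C3-O8 measuring 2.31 Å. The forecast of 2.60 Å for C3-O8 is 0.29 Å longer than the calculated value. The finished ring has C2-C5 measuring 1.52 Å at the product end of the path and C3-O8 measuring 1.39 Å.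

The bond orders are of Wiberg's kind, in the IAO basis and the charges are IAO charges, at B3LYP-D3(BJ)/def2-SVP.

How far has each bond come at the saddle point? The new bonds stand as C2-C5 with a bond order of 0.52 at the transition state and C3-O8 with a bond order of 0.13. The two bonds that give up order appear as C2-C3 with a bond order of 1.30 and C5-O8 with a bond order of 1.55. C2-C5 stands at 53% of its change in bond order, and C3-O8 stands at 13% of its change in bond order. The two forming bonds have made 33% of their change in bond order on average. The blind forecast that the transition state would be central does not hold: the saddle point is early. Along the path the bonds change in one stage, and along the path C3-O8 lags behind C2-C5.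

What does the motion across the saddle point look like? The structure has a single imaginary frequency of 360i cm-1. C2-C5 makes up 61% of the stretching of the two forming bonds in the imaginary mode, and C3-O8 makes up 39% of the stretching of the two forming bonds in the imaginary mode.

What do the charges on the atoms of partner B do? The path starts from a charge of 0.43 e on C5 at the reactant end of the path and a charge of -0.26 e on O8. Next come a charge of 0.30 e on C5 at the transition state and a charge of -0.47 e on O8.

And the charges on the atoms of partner A? The path starts from a charge of -0.36 e on C2 at the reactant end of the path and a charge of 0.41 e on C3. Next come a charge of -0.26 e on C2 at the transition state and a charge of 0.54 e on C3.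

What does the step cost, and what does it return? Barriers are counted from the separated molecules; unless something else is named they are given in free energy (low modes after Grimme, 1 atm), in the gas phase, at ωB97M-V/def2-TZVP//B3LYP-D3(BJ)/def2-SVP. Between the two sides of the drawn equation lies a -16.5 kcal/mol reaction energy in free energy (low modes after Grimme, 1 atm) between the separate, relaxed molecules of the two sides at ωB97M-V/def2-TZVP//B3LYP-D3(BJ)/def2-SVP in the gas phase.

What do the partners pay to reach the geometry of the saddle point? The electronic distortion energy of partner A at B3LYP-D3(BJ)/def2-SVP in the gas phase, 12.3 kcal/mol, is smaller than that of partner B, 26.9 kcal/mol. The 12.3 kcal/mol of electronic energy to distort partner A, the 26.9 kcal/mol of electronic energy to distort partner B and the electronic interaction energy of -22.5 kcal/mol between them add up to the barrier of 16.7 kcal/mol in electronic energy above the separated molecules at B3LYP-D3(BJ)/def2-SVP in the gas phase.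

The step then faces a 33.7 kcal/mol barrier in free energy (low modes after Grimme, 1 atm) above the separated molecules at ωB97M-V/def2-TZVP//B3LYP-D3(BJ)/def2-SVP in the gas phase. The blind forecast of 28.0 kcal/mol for the barrier in free energy (low modes after Grimme, 1 atm) above the separated molecules at ωB97M-V/def2-TZVP//B3LYP-D3(BJ)/def2-SVP in the gas phase lies 5.7 kcal/mol under the calculated value.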